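`COC(=O)O[C:3]1=[C:10](Cl)[C:7](=[O:2])[C:6](=[O:5])[O:9]1`

The question: what changes in the loss of carbon monoxide from a five-membered ring when the group on C3 is methoxycarbonyloxy, in `COC(=O)O[C:3]1=[C:10](Cl)[C:7](=[O:2])[C:6](=[O:5])[O:9]1`, and 4-fluorophenyl, in `O=C1OC(c2ccc(F)cc2)=C(Cl)C1=O`?

In both molecules the ring runs C3, C10, C7, C6, O9. C10 bears chlorine, C7 and C6 bear the carbonyl oxygens O2 and O5, and O9 joins C6 back to C3. The varied group sits on C3. Two bonds break, O9-C6 and C6-C7, and C6 departs with O5 as carbon monoxide. C3 loses no bond: O9-C3 rises to a double bond, C10-C3 drops to a single bond, and C7-C10 rises to a double bond, while C6-O5 rises to a triple bond. The group stands on an atom that keeps both ring neighbours, directly beside O9, the ring oxygen that loses C6.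

The forecaster expected the 4-fluorophenyl group to stabilise the reactant by conjugation through the ring double bond into the carbonyl at C7. That conjugation should give way to a weaker aryl ketone conjugation in the transition state. The forecaster reasoned that the oxygen on C3 would stabilise the carbonyl developing at C3 in the transition state. Its inductive pull should also help O9 depart from C6. The forecaster concluded that the oxygen group would favour the transition state over the reactant, and that the aryl group would do the reverse. It expected the methoxycarbonyloxy member to have the lower barrier. The forecaster guessed a figure for the gap, judging that both effects would be moderate.

Barriers are counted from the reactant at its lowest located minimum; unless something else is named they are given in electronic energy, in the gas phase, at ωB97M-V/def2-TZVP//B3LYP-D3(BJ)/def2-SVP. The blind forecast that the methoxycarbonyloxy member would have the lower barrier holds: the barrier in electronic energy above the reactant at its lowest located minimum at ωB97M-V/def2-TZVP//B3LYP-D3(BJ)/def2-SVP in the gas phase for the methoxycarbonyloxy member, 21.1 kcal/mol, is lower than that for the 4-fluorophenyl member, 33.0 kcal/mol. In the calculation, the barrier in electronic energy above the reactant at its lowest located minimum at ωB97M-V/def2-TZVP//B3LYP-D3(BJ)/def2-SVP in the gas phase of the methoxycarbonyloxy member lies 11.9 kcal/mol below that of the 4-fluorophenyl member. On the size of this gap, the blind forecast of 3.0 kcal/mol for the gap by which the methoxycarbonyloxy member would lie below the other, both barriers taken in electronic energy above the reactant at its lowest located minimum at ωB97M-V/def2-TZVP//B3LYP-D3(BJ)/def2-SVP in the gas phase, came out 8.9 kcal/mol too small.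

Where does each step end? The reaction energy in electronic energy between the separate, relaxed molecules of the two sides at ωB97M-V/def2-TZVP//B3LYP-D3(BJ)/def2-SVP in the gas phase for the methoxycarbonyloxy member, 7.3 kcal/mol, is lower than that for the 4-fluorophenyl member, 20.5 kcal/mol.

Now the transition states. Charges are IAO charges and bond orders are Wiberg bond orders in the IAO basis, at B3LYP-D3(BJ)/def2-SVP. The transition state is late in both members. O9 stands beside C3, and the bond to ask about is O9-C6. The two members are about the same in the share of its change in bond order that O9-C6 has made and the charge on O9, all at the transition state. Within each member, O9-C6 is further along than C6-C7 at the transition state of the methoxycarbonyloxy member, and at the transition state of the 4-fluorophenyl member, O9-C6 is further along than C6-C7.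

The other breaking bond is C6-C7. For this bond, the share of its change in bond order that C6-C7 has made at the transition state of the methoxycarbonyloxy member, 54%, is smaller than that at the transition state of the 4-fluorophenyl member, 66%. At one end of it stands C7, the carbon that keeps O2. The charge on C7 at the transition state of the methoxycarbonyloxy member, 0.40 e, is more negative than that at the transition state of the 4-fluorophenyl member, 0.43 e. At the other end stands C6, the carbon that leaves with O5. The charge on C6 at the transition state of the methoxycarbonyloxy member, 0.31 e, is more positive than that at the transition state of the 4-fluorophenyl member, 0.26 e.

Does the charge on C6 at the transition state go along with the barrier here?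

In this pair the lower barrier in electronic energy above the reactant at its lowest located minimum at ωB97M-V/def2-TZVP//B3LYP-D3(BJ)/def2-SVP in the gas phase goes with the more positive charge on C6 at the transition state.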